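`C[c:9]1[n:7][cH:2][n:5](N)[c:6]1N`

The bond C9-C2 has to be made and N5-C2 has to be broken in `C[c:9]1[n:7][cH:2][n:5](N)[c:6]1N>>C[C:9]1(/[C:6](N)=[N:5]/N)[N:7]=[CH:2]1`: what kind of step is this, and what barrier does it carry? Its class: steps of two public data sets, computed anew, in which bonds between the same elements form, break and change their order in the same pattern.

The reactant `C[c:9]1[n:7][cH:2][n:5](N)[c:6]1N` is an imidazole, a five-membered ring of three carbons and two nitrogens, read round as C9, N7, C2, N5, C6 and back to C9. All five ring atoms are reacting atoms, and every bond of the ring is on the list of changes. The ring carries three substituents: a methyl group on C9, an amino group on C6 and an amino group on N5. N5 is therefore bonded to a second nitrogen outside the ring. C2 bears a hydrogen and stands between N5 and N7. N7 bears nothing beyond its two ring neighbours. Neither molecule carries a formal charge, and there is one molecule on each side of the arrow, with the same atoms on both sides.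

One bond breaks and one forms. N5-C2 breaks, and this opens the five-membered ring. C9-C2 forms between two carbons that are both bonded to N7. C6-C9 drops to a single bond, and C9-N7 drops to a single bond. N5-C6 rises to a double bond, and C2-N7 rises to a double bond. No hydrogen changes its atom.

The product `C[C:9]1(/[C:6](N)=[N:5]/N)[CH:2]=[N:7]1` has a new three-membered azirine ring of C9, N7 and C2. C9 now bears the methyl group and an open chain through C6, whose new double bond runs to N5.

On geometries from B3LYP-D3(BJ)/def2-SVP throughout: electronic energies in the gas phase, with barriers from the minimum at the reactant end of the path. 88.9 kcal/mol at M06-2X/def2-TZVP, 88.1 kcal/mol at ωB97M-V/def2-TZVP: this step's barrier moves by -0.8 kcal/mol between the two. Among the 52 steps of its class computed alike the median move is -1.0 kcal/mol; between -1.5 kcal/mol and -0.6 kcal/mol lie eight of ten: this step lies inside that span. What to allow for on a next step of this class computed alike: 0.5 kcal/mol around the barrier at M06-2X/def2-TZVP with the class's median added, as in eight of ten or more of these steps. This step's own sum, 87.9 kcal/mol, misses its barrier at ωB97M-V/def2-TZVP by 0.2 kcal/mol: within the allowance; without the median added the miss is 0.8 kcal/mol; this step is itself among the 52 steps counted.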